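`C[C@@H:6]([C:1](O)=[O:2])[NH:9]N`

The ring to look at has four atoms, C1, O2, C6 and N9, and it stands at the saddle point of this reaction: `C[C@@H:6]([C:1](O)=[O:2])[NH:9]N>>C[C@H:6]1[O:2][C@@:1]1(O)[NH:9]N`. In this step a carbon-nitrogen bond forms, a carbon-oxygen bond forms, a carbon-nitrogen bond breaks and a carbon-oxygen double bond becomes a single bond; the steps of its class, steps that start from one molecule, taken from two public data sets and computed anew, all share this pattern of bonds between the same elements. In the steps of one class the same bonds change and the same ones share an atom; the members have at most 9 non-hydrogen atoms. The starting molecule is a propanoic acid with a hydrazine group on the carbon next to the acid carbon. C6 is that carbon: it bears a methyl group, a hydrogen, N9 and the acid carbon C1. C1 carries a hydroxyl group and the doubly bonded oxygen O2. N9 bears one hydrogen and the terminal amino nitrogen. In this step the hydrazine group changes its carbon: C6-N9 breaks and N9-C1 forms as a new bond. O2 gains a bond of its own to C6, as C6-O2 forms, and C1-O2 drops to a single bond. The product is an epoxide, with C1, O2 and C6 in a three-membered ring. On that ring C1 now bears the hydroxyl group and N9 with its terminal amino nitrogen, and C6 bears the methyl group and the hydrogen. The two barriers told here count from the minimum at the reactant end of the path; in this class one molecule passes through the saddle point; all at B3LYP-D3(BJ)/def2-SVP in the gas phase, the geometries and harmonic frequencies too. The zero-point energy is the vibrational energy left at absolute zero; the saddle point's share less the starting point's is added to the electronic barrier. This step's barrier is 77.7 kcal/mol in electronic energy and 74.1 kcal/mol with zero-point energy: a correction of -3.6 kcal/mol. Over 104 counted steps of the class: a median correction of -1.8 kcal/mol, -3.2 kcal/mol to -0.8 kcal/mol for four in five; this step's correction lies under that range. With 1.8 kcal/mol taken off, the electronic barrier met the barrier with zero-point energy within 1.4 kcal/mol in at least four of five counted steps; the same serves for a further step of the class. On this step the rule predicts 75.9 kcal/mol, the calculation finds 74.1 kcal/mol, 1.8 kcal/mol away, outside the margin.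

How often such an estimate holds was counted on some computed cases of the class; for further cases it may hold less often.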